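Six atoms make up the ring in which the bonds change, and I read them off the methoxy member as drawn: `CO[C:6]([C:3](C)=[CH2:1])=[CH2:4].FC[CH:5]=[O:7]>>CO[C:6]1=[C:3](C)[CH2:1][C@H:5](CF)[O:7][CH2:4]1`. Four of the six come from the diene `[CH2:1]=[C:3](C)[C:6](=[CH2:4])OC`, joined in the chain C1, C3, C6, C4. The other two come from the aldehyde `[O:7]=[CH:5]CF`: its carbonyl carbon C5 and its oxygen O7. One end of the diene, C1, takes up C5, and C1-C5 forms. The other end, C4, takes up O7, and C4-O7 forms. These two new single bonds close the ring. Around the ring the drawing shifts the rest: C5-O7 drops to a single bond, C1-C3 drops to a single bond, C6-C4 drops to a single bond, and C3-C6 rises to a double bond. The product `CO[C:6]1=[C:3](C)[CH2:1][C@H:5](CF)[O:7][CH2:4]1` is a six-membered ring with one oxygen in it and one carbon-carbon double bond. The fluorine-bearing carbon of the aldehyde stays outside the ring, on C5, and the methyl group stays on C3.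

All four members make this same change, with the same labels on the same atoms, and the aldehyde is the same throughout. What differs sits on C6, which is itself a ring atom and one of the two inner carbons of the diene. Apart from C6, the ring atoms carry the same substituents in all four members. C4-O7 sits on the carbon next to C6, and C1-C5 on the carbon next to C3. The methoxy diene has been drawn; the others are the chloro diene `[CH2:1]=[C:3](C)[C:6](=[CH2:4])Cl`, the fluoro diene `[CH2:1]=[C:3](C)[C:6](=[CH2:4])F` and the methoxycarbonyl diene `[CH2:1]=[C:3](C)[C:6](=[CH2:4])C(=O)OC`. Sorted by the atom that ties the group to C6, the chloro and fluoro members carry a halogen directly on the ring atom, the methoxy member carries an oxygen, and the methoxycarbonyl member carries a carbon that itself holds two oxygens. In every product the group stays on C6, on the double bond between C3 and C6.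

Three questions are open. How high is the climb for each diene? Which other quantity moves from member to member along with that climb? And how far have the two new bonds come at the transition state?

For the energies, energies are given in electronic energy at ωB97M-V/def2-TZVP//B3LYP-D3(BJ)/def2-SVP in the gas phase and a barrier is counted from the separated molecules, unless something else is named. The members are compared by their exo transition states, and the endo ones are left out. The climb from diene and aldehyde to the transition state runs, in rising order of the barrier in electronic energy above the separated molecules at ωB97M-V/def2-TZVP//B3LYP-D3(BJ)/def2-SVP in the gas phase: the methoxycarbonyl member, 19.1 kcal/mol; the chloro member, 23.4 kcal/mol; the fluoro member, 25.6 kcal/mol, and the methoxy member, 26.1 kcal/mol, about the same. The four members span a range of 7.0 kcal/mol between the lowest and the highest value of the barrier in electronic energy above the separated molecules at ωB97M-V/def2-TZVP//B3LYP-D3(BJ)/def2-SVP in the gas phase in the series.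

The first quantity to set beside the climb is the energy of the whole change, from the two separate molecules to the finished ring. Here the calculation has, in rising order of the reaction energy in electronic energy between the separate, relaxed molecules of the two sides at ωB97M-V/def2-TZVP//B3LYP-D3(BJ)/def2-SVP in the gas phase: the methoxycarbonyl member, -34.5 kcal/mol; the chloro member, -32.2 kcal/mol; the fluoro member, -29.1 kcal/mol; the methoxy member, -25.7 kcal/mol.

Does the reaction energy go along with the barrier here?

Among the four members, in every pair that differs in both, the lower barrier in electronic energy above the separated molecules at ωB97M-V/def2-TZVP//B3LYP-D3(BJ)/def2-SVP in the gas phase goes with the lower reaction energy between the separate, relaxed molecules of the two sides.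

Now to the transition state itself. How long is C1-C5 at that point, member by member?

In rising order of the length of C1-C5 at the transition state: the methoxy member, 1.91 Å; the fluoro member, 1.97 Å; the chloro member, 2.03 Å; the methoxycarbonyl member, 2.09 Å.

Does this distance go along with the barrier?

Among the four members, in every pair that differs in both, the lower barrier in electronic energy above the separated molecules at ωB97M-V/def2-TZVP//B3LYP-D3(BJ)/def2-SVP in the gas phase goes with the longer C1-C5 distance at the transition state.

What about the oxygen side of the ring, the forming bond C4-O7?

In rising order of the length of C4-O7 at the transition state: the methoxycarbonyl member, 2.05 Å, and the chloro member, 2.08 Å, about the same; the fluoro member, 2.13 Å; the methoxy member, 2.17 Å.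

And does the C4-O7 distance go along with the barrier?

Among the four members, in every pair that differs in both, the lower barrier in electronic energy above the separated molecules at ωB97M-V/def2-TZVP//B3LYP-D3(BJ)/def2-SVP in the gas phase goes with the shorter C4-O7 distance at the transition state; in one further pair the barrier differs though that distance does not.

Bond orders are the next thing to read. For these, the bond orders are of Wiberg's kind, in the IAO basis, at B3LYP-D3(BJ)/def2-SVP. How far have the forming bonds come in each member? Starting with two of the dienes, on average the two forming bonds stand at 41% of their change in bond order at the transition state of the methoxy member, and on average the two forming bonds stand at 41% of their change in bond order at the transition state of the fluoro member. For the other two, on average the two forming bonds stand at 40% of their change in bond order at the transition state of the chloro member, and on average the two forming bonds stand at 38% of their change in bond order at the transition state of the methoxycarbonyl member.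

Where does that place each transition state along the path? In the optimised structures, the transition state of the methoxy member is central, and the transition state of the fluoro member is central. Likewise the transition state of the chloro member is central, while the transition state of the methoxycarbonyl member is early.

How evenly do the two forming bonds share the change? In rising order of the synchronicity at the transition state: the methoxy member, 0.71; the fluoro member, 0.77; the chloro member, 0.83; the methoxycarbonyl member, 0.89.

Which of the two new bonds has come further? C1-C5 is further along than C4-O7 at the transition state of the methoxy member, and C1-C5 is further along than C4-O7 at the transition state of the fluoro member.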